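`CCOC(=O)C1(C(=O)OCC)COC(=O)[C:5]1=[CH2:3].F[C:8](F)F`

The bonds at stake are C3-C8 and C3-C5, in the reaction `CCOC(=O)C1(C(=O)OCC)COC(=O)[C:5]1=[CH2:3].F[C:8](F)F>>CCOC(=O)C1(C(=O)OCC)COC(=O)[C:5]1[CH2:3][C:8](F)(F)F`. C3-C8 forms between the methylene carbon of the substrate and the carbon of the trifluoromethyl radical. C3-C5 becomes single, and no bond on the drawing breaks. As drawn, the step is an addition of a carbon radical to the methylene carbon of an alkene that bears a carbonyl group.

The substrate holds a ring of five atoms, one of them oxygen. C3 carries two hydrogens. C5 is a ring atom, bonded to a carbonyl carbon and to the ring carbon that bears two ethyl ester groups. C8 carries three fluorine atoms and, as drawn, the unpaired electron. In the product as drawn, the unpaired electron stands on C5.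

The drawing settles which atoms are joined and leaves the rest open. How close do C3 and C8 stand at the transition state, and how does C3-C5 there compare with the double bond of the substrate? How much energy does the step demand, and where does it finish?

The optimised structure shows a C3-C8 separation of 2.48 Å in the transition state and C3-C5 measuring 1.33 Å at the transition state. For comparison, the substrate side shows C3-C5 of length 1.32 Å at the reactant end. The two bonds in the product appear as C3-C8 measuring 1.52 Å at the product end and C3-C5 measuring 1.48 Å at the product end.

Turning to the energies, the measure is gas-phase electronic energy, from the complex of both partners. A neural network potential named OrbMol v2 supplied the energies and geometries. For the addition of the trifluoromethyl radical to C3, the calculation arrives at a barrier that comes to 1.2 kcal/mol. The step closes with a reaction energy that comes to -42.5 kcal/mol between the minima at either end. Only one starting arrangement and conformer of the partners was followed. The potential was built to copy ωB97M-V in def2-TZVPD.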